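`[H]/N=[C:6]1\[C-:7](O)[C@@H:3](N)[N@H+:5]1O`

Note to self on the bonds: N5-C3 breaks, and that is the only bond that is cut as drawn. C7-C3, single in the reactant drawing, rises to a double bond in the product drawing. Nothing new forms between atoms that were unbonded.

The whole step with labels is `[H]/N=[C:6]1\[C-:7](O)[C@@H:3](N)[N@H+:5]1O>>[H]/N=[C:6](\[C:7](O)=[CH:3]\N)[NH:5]O`. The reactant `[H]/N=[C:6]1\[C-:7](O)[C@@H:3](N)[N@H+:5]1O` is a ring of four atoms as drawn: C6, C7, C3 and N5. C6 carries the exocyclic imine nitrogen, C7 carries a hydroxy group and the formal negative charge, C3 carries the amino group and one hydrogen, and N5 carries a hydroxy group, a hydrogen and the formal positive charge. Cutting the link between C3 and N5 opens that cycle, so the product `[H]/N=[C:6](\[C:7](O)=[CH:3]\N)[NH:5]O` is an open chain. In it both formal charges are gone, N5 stays attached to C6 as a neutral hydroxyamino nitrogen, and C3 ends as the amino-bearing end of the new alkene. At the saddle point the reacting atoms form a ring of four atoms.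

Questions I want answered when I come back to this. How high is the barrier for opening the ring? How much does that number move when the structures are kept and only the level changes? What does the dispersion term contribute? What does the reaction energy look like beside it?

Convention for everything below: the level is B3LYP-D3(BJ)/def2-SVP in the gas phase and the energies are given in electronic energy, unless something else is named; a barrier is counted from the minimum at the reactant end of the path. The saddle point and the minima on both sides of it were optimised there, and every other level is a single point on those structures.

Starting with the level of the geometries, the ring opening has a barrier in electronic energy above the minimum at the reactant end of the path at B3LYP-D3(BJ)/def2-SVP in the gas phase that comes to 2.5 kcal/mol. The same path ends with a -44.7 kcal/mol reaction energy in electronic energy between the minima at the two ends of the path at B3LYP-D3(BJ)/def2-SVP in the gas phase.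

Next, the same level with the dispersion term taken out. The computed result is a barrier in electronic energy above the minimum at the reactant end of the path at B3LYP/def2-SVP//B3LYP-D3(BJ)/def2-SVP in the gas phase that comes to 2.3 kcal/mol. As for the correction itself, at B3LYP-D3(BJ)/def2-SVP, in electronic energy, the D3(BJ) dispersion term moves the barrier, counted from the minimum at the reactant end of the path, by 0.2 kcal/mol, which counts as about the same. The matching end-to-end value is a -45.1 kcal/mol reaction energy in electronic energy between the minima at the two ends of the path at B3LYP/def2-SVP//B3LYP-D3(BJ)/def2-SVP in the gas phase.

Two single-point levels remain. For one of them the calculation finds a barrier in electronic energy above the minimum at the reactant end of the path at M06-2X/def2-TZVP//B3LYP-D3(BJ)/def2-SVP in the gas phase that comes to 4.6 kcal/mol. Against the starting value, in electronic energy in the gas phase, the change from B3LYP-D3(BJ)/def2-SVP to M06-2X/def2-TZVP//B3LYP-D3(BJ)/def2-SVP raises the barrier, counted from the minimum at the reactant end of the path, by 2.1 kcal/mol. Alongside it stands a -43.1 kcal/mol reaction energy in electronic energy between the minima at the two ends of the path at M06-2X/def2-TZVP//B3LYP-D3(BJ)/def2-SVP in the gas phase.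

The remaining level comes with a -42.3 kcal/mol reaction energy in electronic energy between the minima at the two ends of the path at ωB97M-V/def2-TZVP//B3LYP-D3(BJ)/def2-SVP in the gas phase. Its saddle point shows a barrier in electronic energy above the minimum at the reactant end of the path at ωB97M-V/def2-TZVP//B3LYP-D3(BJ)/def2-SVP in the gas phase that comes to 4.1 kcal/mol. Set beside the level of the geometries, in electronic energy in the gas phase, the change from B3LYP-D3(BJ)/def2-SVP to ωB97M-V/def2-TZVP//B3LYP-D3(BJ)/def2-SVP raises the barrier, counted from the minimum at the reactant end of the path, by 1.5 kcal/mol.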